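How high is the barrier of the step `C[SiH:2](C)[O:7]/[CH:8]=[CH:5]\[C:4](C(F)F)=[O:3]>>C[SiH:2](C)[O:3]/[C:4](C(F)F)=[CH:5]\[CH:8]=[O:7]`, and how does that number depend on the starting point of the count, the level and the medium?

In the reactant, Si2 carries two methyl groups and one hydrogen and is bonded to O7. O7 is bonded to C8, C8 is doubly bonded to C5, and C5 is bonded to C4. C4 bears the difluoromethyl group and is doubly bonded to O3. In the product, Si2 is bonded to O3, and O7 is the carbonyl oxygen on C8. O3-Si2 forms and O7-Si2 breaks. C4-C5 rises to a double bond, C8-O7 rises to a double bond, O3-C4 drops to a single bond and C5-C8 drops to a single bond.

As drawn, from left to right, this step is a 1,5-shift of a silyl group between the two oxygens of a silyl enol ether of a 1,3-dicarbonyl compound.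

The forecaster reasoned that the cis double bond would keep both oxygens on one side of the chain. It expected silicon to expand its coordination at a near-symmetric transition state with both oxygens partly bonded. It reasoned that no bond would be fully broken before the new one formed.

On the two ends of the step, the forecaster reasoned that exchanging a ketone carbonyl for an aldehyde carbonyl would cost a little. It thought that the difluoromethyl group would destabilise the ketone carbonyl of the reactant. It also expected the product to gain a more substituted double bond conjugated with the new aldehyde. The forecaster assumed a similar silicon-oxygen bond on both sides. On balance it judged that the product should lie below the reactant.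

What follows is electronic energy at ωB97M-V/def2-TZVP on geometries from B3LYP-D3(BJ)/def2-SVP in the gas phase wherever nothing else is named, with each barrier counted from the reactant at its lowest located minimum. The calculation finds a 9.9 kcal/mol barrier in electronic energy above the reactant at its lowest located minimum at ωB97M-V/def2-TZVP//B3LYP-D3(BJ)/def2-SVP in the gas phase. On the height of the saddle point, the blind forecast of 18.0 kcal/mol for the barrier in electronic energy above the reactant at its lowest located minimum at ωB97M-V/def2-TZVP//B3LYP-D3(BJ)/def2-SVP in the gas phase lies 8.1 kcal/mol over the calculated value.

The count can also begin on the path itself, which gives a 9.9 kcal/mol barrier in electronic energy above the minimum at the reactant end of the path at ωB97M-V/def2-TZVP//B3LYP-D3(BJ)/def2-SVP in the gas phase.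

The same structures can then be taken through other levels. On the geometries optimised at B3LYP-D3(BJ)/def2-SVP, the saddle point's and those of the minima on both sides, the barrier in electronic energy above the reactant at its lowest located minimum in the gas phase comes to 9.6 kcal/mol at B3LYP-D3(BJ)/def2-SVP, 9.3 kcal/mol at M06-2X/6-31G(d), 12.1 kcal/mol at ωB97X-D/6-311+G(d,p), 11.5 kcal/mol at ωB97X-D/def2-TZVP and 9.9 kcal/mol at ωB97M-V/def2-TZVP. Each of these can be set beside the starting level. First, in electronic energy in the gas phase, the change from B3LYP-D3(BJ)/def2-SVP to M06-2X/6-31G(d)//B3LYP-D3(BJ)/def2-SVP moves the barrier, counted from the reactant at its lowest located minimum, by 0.3 kcal/mol, which counts as about the same. Next, in electronic energy in the gas phase, the change from B3LYP-D3(BJ)/def2-SVP to ωB97X-D/6-311+G(d,p)//B3LYP-D3(BJ)/def2-SVP raises the barrier, counted from the reactant at its lowest located minimum, by 2.6 kcal/mol. Then in electronic energy in the gas phase, the change from B3LYP-D3(BJ)/def2-SVP to ωB97X-D/def2-TZVP//B3LYP-D3(BJ)/def2-SVP raises the barrier, counted from the reactant at its lowest located minimum, by 2.0 kcal/mol.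

Going from the gas phase to a conductor-like polarizable continuum model of acetonitrile at B3LYP-D3(BJ)/def2-SVP, in electronic energy, moves the barrier, counted from the reactant at its lowest located minimum, by 0.7 kcal/mol, which counts as about the same. Going from the gas phase to the SMD (solvation model based on density) continuum model of acetonitrile at B3LYP-D3(BJ)/def2-SVP, in electronic energy, moves the barrier, counted from the reactant at its lowest located minimum, by 0.9 kcal/mol, which counts as about the same. For the other solvent, going from the gas phase to a conductor-like polarizable continuum model of toluene at B3LYP-D3(BJ)/def2-SVP, in electronic energy, moves the barrier, counted from the reactant at its lowest located minimum, by 0.3 kcal/mol, which counts as about the same. With its second model, going from the gas phase to the SMD (solvation model based on density) continuum model of toluene at B3LYP-D3(BJ)/def2-SVP, in electronic energy, moves the barrier, counted from the reactant at its lowest located minimum, by 0.3 kcal/mol, which counts as about the same.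

The step leads to its product. The path has a reaction energy in electronic energy between the minima at the two ends of the path at ωB97M-V/def2-TZVP//B3LYP-D3(BJ)/def2-SVP in the gas phase that comes to -0.1 kcal/mol. The two sides show a reaction energy in electronic energy between the separate, relaxed molecules of the two sides at ωB97M-V/def2-TZVP//B3LYP-D3(BJ)/def2-SVP in the gas phase that comes to -0.1 kcal/mol. The step also carries a reaction energy in electronic energy between the minima at the two ends of the path at B3LYP-D3(BJ)/def2-SVP in the gas phase that comes to -0.7 kcal/mol. The blind forecast of -3.0 kcal/mol for the reaction energy in electronic energy between the separate, relaxed molecules of the two sides at ωB97M-V/def2-TZVP//B3LYP-D3(BJ)/def2-SVP in the gas phase lies 2.9 kcal/mol under the calculated value.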